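`C[Si](C)(C)/[CH:7]=[CH:6]\[CH2:5][O:8][C:1](C(F)(F)F)=[NH:2]`

A trimethylsilyl group sits on C7 and a trifluoromethyl group on C1 in the reaction `C[Si](C)(C)/[CH:7]=[CH:6]\[CH2:5][O:8][C:1](C(F)(F)F)=[NH:2]>>C[Si](C)(C)[C@@H:7]([CH:6]=[CH2:5])[NH:2][C:1](C(F)(F)F)=[O:8]`. In the reactant, an open chain, C1 also carries a double bond to the imine nitrogen N2, which bears one hydrogen, and a single bond to O8. From O8 the chain runs through the methylene carbon C5 to the alkene carbons C6 and C7. C6 bears one hydrogen, and C7 bears one hydrogen beside the silyl group. The silyl group and C5 stand on the same side of the C6-C7 double bond as drawn. N2-C7 forms and O8-C5 breaks, and the atoms N2, C1, O8, C5, C6 and C7 make up a ring of six atoms at the transition state, with the shape of a chair. C1-O8 rises to a double bond and N2-C1 drops to a single bond; C5-C6 rises to a double bond and C6-C7 drops to a single bond. New in the product is the nitrogen on C7, a stereocentre as drawn, with C1 now an amide carbonyl carbon and C5 a terminal methylene end. For this reaction's class there is a card (a summary in numbers, counted over reactions of one class), made from 33 reactions that we computed ourselves; as drawn, each is a [3,3]-sigmatropic rearrangement of an allylic imidate to an amide (the Overman type); they all start from an allyl trifluoroacetimidate with a group on the middle carbon, or an (E) or (Z) group on the far end carbon of the allyl part, or an allyl trichloroacetimidate with an (E) group on the far end carbon of the allyl part; of each the card counts the path that passes through a chair-shaped saddle point. The level is ωB97M-V/def2-TZVP//B3LYP-D3(BJ)/def2-SVP in the gas phase, the energies are electronic, and a barrier counts from the minimum at the reactant end of the path. With 34.1 kcal/mol as their median, eight of ten of the card's barriers fall between 27.9 kcal/mol and 38.6 kcal/mol. On its own members, one left out at a time, the card's estimate errs by 3.8 kcal/mol on the mean and stays within two kcal/mol for 33% of them. The other members' median gives this reaction 34.3 kcal/mol. The calculation on this reaction itself puts the barrier at 28.7 kcal/mol. The range of eight in ten of the card's barriers has this one inside it. By 5.6 kcal/mol the estimate is too high: a miss larger than the card's mean error, 3.8 kcal/mol. At the saddle point, for N2-C7 the card's middle eight tenths run from 2.18 Å to 2.26 Å, the card's estimate is 2.22 Å, the calculated length 2.24 Å; for O8-C5 the card's middle eight tenths run from 1.96 Å to 2.05 Å, the card's estimate is 2.01 Å, the calculated length 1.97 Å.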